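Question: for the step `N#CC[N:6]=[N+:7]=[N-:1].COc1ccccc1C[C:5]#[CH:8]>>COc1ccccc1C[c:5]1[n:6](CC#N)[n:7][n:1][cH:8]1`, what barrier and what reaction energy does each level of theory give for one and the same saddle point?

At the saddle point the reacting atoms form a ring of five atoms: N6, N7, N1, C8 and C5. Three of them come from the azide `N#CC[N:6]=[N+:7]=[N-:1]`, where N6 carries the carbon chain that ends in the cyano group and N1 is the terminal nitrogen with the formal negative charge. The other two come from `[CH:8]#[C:5]Cc1ccccc1OC`, where C8 is the terminal carbon with its hydrogen and C5 carries the methylene group that links it to the benzene ring with the methoxy group. N6-C5 forms and N1-C8 forms, two new bonds. The drawn product `COc1ccccc1C[c:5]1[cH:8][n:1][n:7][n:6]1CC#N` holds a five-membered ring of three nitrogens and two carbons, with the two substituents on the neighbouring atoms C5 and N6. As drawn, from left to right, this step is a 1,3-dipolar cycloaddition of an azide to an alkyne.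

The saddle point and the minima on both sides were optimised at B3LYP-D3(BJ)/def2-SVP, and every other level here is a single point on those geometries. The level is B3LYP-D3(BJ)/def2-SVP in the gas phase, the energies are given in electronic energy and a barrier is counted from the separated molecules, unless something else is named. What difference does each single point make to the barrier of this one saddle point, and in which direction? What is the barrier itself at each level?

Two single points carry a name that begins as the geometry's own does. With B3LYP-D3(BJ)/def2-SVP as the reference, B3LYP/6-31G(d)//B3LYP-D3(BJ)/def2-SVP gives a barrier, counted from the separated molecules, that is 8.9 kcal/mol higher, in electronic energy in the gas phase. With B3LYP-D3(BJ)/def2-SVP as the reference, B3LYP-D3(BJ)/def2-TZVP//B3LYP-D3(BJ)/def2-SVP gives a barrier, counted from the separated molecules, that is 4.9 kcal/mol higher, in electronic energy in the gas phase. Then comes a pair that shares one functional and differs in basis set. With B3LYP-D3(BJ)/def2-SVP as the reference, M06-2X/6-311+G(d,p)//B3LYP-D3(BJ)/def2-SVP gives a barrier, counted from the separated molecules, that is 7.0 kcal/mol higher, in electronic energy in the gas phase. With B3LYP-D3(BJ)/def2-SVP as the reference, M06-2X/def2-TZVP//B3LYP-D3(BJ)/def2-SVP gives a barrier, counted from the separated molecules, that is 10.7 kcal/mol higher, in electronic energy in the gas phase. The remaining single point has a functional of its own. With B3LYP-D3(BJ)/def2-SVP as the reference, ωB97X-D/def2-TZVP//B3LYP-D3(BJ)/def2-SVP gives a barrier, counted from the separated molecules, that is 9.3 kcal/mol higher, in electronic energy in the gas phase.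

Now the barriers themselves, with the geometry's own level in front and the single points in the same order. On the geometries optimised at B3LYP-D3(BJ)/def2-SVP, the saddle point's and those of the minima on both sides, the barrier in electronic energy above the separated molecules in the gas phase comes to 9.1 kcal/mol at B3LYP-D3(BJ)/def2-SVP, 18.0 kcal/mol at B3LYP/6-31G(d), 14.0 kcal/mol at B3LYP-D3(BJ)/def2-TZVP, 16.1 kcal/mol at M06-2X/6-311+G(d,p), 19.8 kcal/mol at M06-2X/def2-TZVP and 18.4 kcal/mol at ωB97X-D/def2-TZVP.

The reaction energies come next, in that order again. What do the two sides of the step come to at each level? For the geometry's own level the calculation gives a reaction energy of -78.7 kcal/mol in electronic energy between the separate, relaxed molecules of the two sides at B3LYP-D3(BJ)/def2-SVP in the gas phase. The first single point yields a reaction energy of -70.7 kcal/mol in electronic energy between the separate, relaxed molecules of the two sides at B3LYP/6-31G(d)//B3LYP-D3(BJ)/def2-SVP in the gas phase, and the second yields a reaction energy of -69.9 kcal/mol in electronic energy between the separate, relaxed molecules of the two sides at B3LYP-D3(BJ)/def2-TZVP//B3LYP-D3(BJ)/def2-SVP in the gas phase. The pair that shares one functional has a reaction energy of -77.1 kcal/mol in electronic energy between the separate, relaxed molecules of the two sides at M06-2X/6-311+G(d,p)//B3LYP-D3(BJ)/def2-SVP in the gas phase and a reaction energy of -73.5 kcal/mol in electronic energy between the separate, relaxed molecules of the two sides at M06-2X/def2-TZVP//B3LYP-D3(BJ)/def2-SVP in the gas phase. The remaining single point yields a reaction energy of -76.7 kcal/mol in electronic energy between the separate, relaxed molecules of the two sides at ωB97X-D/def2-TZVP//B3LYP-D3(BJ)/def2-SVP in the gas phase.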